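`CC[c:5]1nc[cH:9][n:1][n:8]1.c1coc(C[C:2]#[CH:7])n1`

Student: What becomes of this triazine and this alkyne when they meet, and what barrier does the step carry?

Tutor: Read the groups at the reacting atoms off the drawing: an ethyl group sits on C5, a hydrogen on C9, a hydrogen on C7, and a methylene linked to an oxazole ring on C2, in `CC[c:5]1nc[cH:9][n:1][n:8]1.c1coc(C[C:2]#[CH:7])n1>>CC[c:5]1nc[cH:9][cH:7][c:2]1Cc1ncco1.[N:1]#[N:8]`. The step drawn here, read from left to right, is a Diels-Alder reaction of a triazine or pyridazine with an alkyne in which dinitrogen leaves in the same kinetic step. From the saddle point the path followed at this level leads down to the aromatic ring and dinitrogen and passes the bicyclic adduct's geometry without stopping at a minimum.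

Take the left-hand molecule, `CC[c:5]1nc[cH:9][n:1][n:8]1`, on its own. It is a six-membered triazine ring with three nitrogens. N8 and N1 are neighbours in that ring, and the third nitrogen carries no label. C5 stands between N8 and the unlabelled nitrogen, while C9 stands between N1 and an unlabelled ring carbon. The pair N8 and N1 separates C5 from C9 on one side of the ring. The partner, `[CH:7]#[C:2]Cc1ncco1`, is a terminal alkyne: C7 is its end carbon and C2 its inner carbon, and the two share a triple bond. On the oxazole, the methylene is attached to the ring carbon between oxygen and nitrogen.

Two bonds form, C5-C2 and C9-C7. Two bonds break, C5-N8 and N1-C9, and N8 leaves with N1 as dinitrogen. What is new on the right is a pyridine ring, whose nitrogen is the unlabelled one of the triazine. In it, C5 bears the ethyl group, C2 the methylene, and C7 and C9 one hydrogen each.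

One level throughout, B3LYP-D3(BJ)/def2-SVP, gas phase, geometries and harmonic frequencies included; in this class two molecules meet at the saddle point; each barrier is taken from the separated molecules. The energy that vibrations keep at absolute zero, the zero-point energy, differs between starting point and saddle point: that difference is added to the electronic barrier. On this step a correction of +1.2 kcal/mol links the electronic barrier, 19.5 kcal/mol, to the barrier with zero-point energy, 20.7 kcal/mol. Among 296 steps of this class the correction runs from +0.5 kcal/mol to +1.1 kcal/mol in four cases of five, with +0.8 kcal/mol as its median; the step told here lies over that range. Adding 0.8 kcal/mol to the electronic barrier of each of these steps gave the one with zero-point energy to within 0.3 kcal/mol in at least four cases in five: the margin to keep. The rule's answer for this step is 20.3 kcal/mol, the calculated barrier 20.7 kcal/mol; they part by 0.4 kcal/mol: outside the margin.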